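`CC(C)C[C@@:2]1(C)[CH:1]=[CH:9][O:7]1>>CC(C)C/[C:2](C)=[CH:1]/[CH:9]=[O:7]`

`CC(C)(C)[C@:2]1(C)[CH:1]=[CH:9][O:7]1>>CC(C)(C)/[C:2](C)=[CH:1]/[CH:9]=[O:7]`

The two reactions drawn here belong to one class: read from left to right, each is a four-electron ring opening of a 2H-oxete.

What stays the same in both reactions is the ring: each reactant is a four-membered ring of one oxygen and three carbons, with one carbon-carbon double bond in it. In the isobutyl member and the tert-butyl member alike, O7 is joined to C9 and C2, C9 is double-bonded to C1, and C2 is the saturated ring carbon, which carries a methyl group. The bond that breaks is O7-C2, and no bond forms between atoms that were unconnected. C1-C2 rises to a double bond, C9-C1 drops to a single bond, and O7-C9 rises to a double bond. The one group that is changed is the other substituent on C2, the carbon at which O7-C2 breaks: in the isobutyl member it is isobutyl, attached through its methylene carbon, and in the tert-butyl member it is tert-butyl, attached through its quaternary carbon. Each product is an open-chain unsaturated aldehyde, with C9 as the aldehyde carbon and C2 as the alkene carbon that bears the methyl group and the changed group.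

A gap is called only where it is larger than 1.0 kcal/mol; every barrier below is computed at B3LYP-D3(BJ)/def2-SVP in the gas phase; each structure is optimised at B3LYP-D3(BJ)/def2-SVP, and the harmonic frequencies are computed on it at the same level; the two barriers have one kind of zero: the reactant at its lowest located minimum; the zero-point-corrected energy is the electronic energy plus the zero-point energy of the harmonic vibrations.

The isobutyl member comes to a barrier of 22.2 kcal/mol in electronic energy, the tert-butyl member to one of 23.9 kcal/mol; the gap is 1.7 kcal/mol, and the lower barrier is the isobutyl member's.

In the zero-point-corrected energy, the isobutyl member has a barrier of 20.5 kcal/mol and the tert-butyl member one of 22.4 kcal/mol; the gap is 1.9 kcal/mol, and the lower barrier is the isobutyl member's.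

The barriers move by -1.7 kcal/mol for the isobutyl member and by -1.5 kcal/mol for the tert-butyl member between electronic energy and the zero-point-corrected energy; with its sign, as the tert-butyl member's barrier less the isobutyl member's, the gap reads +1.7 kcal/mol and then +1.9 kcal/mol: a move of 0.2 kcal/mol.

With 368 pairs of 264 reactions of this class counted, the sizes of the moves have these medians: 1.8 kcal/mol for a barrier, 0.1 kcal/mol for a gap; for eight of ten gaps the move is 0.3 kcal/mol or less; of the 296 pairs whose gap is called in electronic energy, the order is kept in the zero-point-corrected energy by 291, turned round by none and too close to call for 5; this pair is among those counted.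

For a further pair of this class, what the gap is in electronic energy serves as the estimate in the zero-point-corrected energy, and 0.3 kcal/mol is what eight of ten keep within; the barriers themselves move at least twice as far: 1.8 kcal/mol in the median against 0.1 kcal/mol; what is counted is how the change of the kind of energy carries through a pair, not the error of the harmonic treatment.

This pair's own move of the gap, 0.2 kcal/mol, lies within the 0.3 kcal/mol of eight in ten; the order of the two holds, with the isobutyl member the lower in electronic energy as in the zero-point-corrected energy.

How often such an estimate holds was counted on some computed cases of the class; for further cases it may hold less often.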